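A: Take the step as drawn: `Fc1cc(F)cc(/[CH:9]=[CH:7]\[CH2:4][SiH3:3])c1>>Fc1cc(F)cc([C@@H:9]([CH:7]=[CH2:4])[SiH3:3])c1`. The silyl group sits on C4, a methylene end. C7 is the next carbon along the chain, and C9 beyond it carries the ring with two fluorines.

B: Which bonds have to change?

A: Si3-C9 forms and Si3-C4 breaks. C4-C7 rises to a double bond, and C7-C9 drops to a single bond. As drawn, from left to right, this step is a 1,3-silyl shift of an allylsilane.

B: So one silicon passes between two carbons at either end of a three-carbon chain. Does an intermediate lie on that way, or does a single saddle point separate the two ends? And how far from each carbon is the silicon at that saddle point?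

A: The path has a single stage. The optimised saddle point, with a single imaginary frequency of 321i cm-1, has Si3-C9 at 2.40 Å and Si3-C4 at 2.42 Å at the transition state. For what comes next, bond orders are Wiberg bond orders in the IAO basis and charges are IAO charges, at B3LYP-D3(BJ)/def2-SVP.

B: Then how far has each of the two bonds come, and which of them moves first?

A: The saddle point carries an Si3-C9 bond order of 0.21 at the transition state and an Si3-C4 bond order of 0.21. Si3-C9 has covered 22% of the way to its product bond order, and Si3-C4 has covered 77% of the way to its product bond order. Along the path Si3-C4 changes before Si3-C9.

B: Where does that put the saddle point between the two ends?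

A: On average the two forming and breaking bonds stand at 49% of their change in bond order at the transition state, and this is a central transition state. The calculation also assigns a synchronicity of 0.44 at the transition state.

B: What happens to the charge on the two carbons that trade the silicon?

A: C4 starts with a charge of -0.51 e on C4 at the reactant end of the path, then shows a charge of -0.41 e on C4 at the transition state. C9 starts with a charge of -0.16 e on C9 at the reactant end of the path, then shows a charge of -0.26 e on C9 at the transition state.

B: Now the energies. How high is the climb, and how much does it depend on the functional?

A: First the convention: energies are given in free energy (low modes after Grimme, 1 atm) at ωB97M-V/def2-TZVP//B3LYP-D3(BJ)/def2-SVP in the gas phase, unless something else is named, and a barrier is counted from the minimum at the reactant end of the path. The barrier in free energy (low modes after Grimme, 1 atm) above the minimum at the reactant end of the path in the gas phase, always with the saddle point and the minima on both sides as optimised at B3LYP-D3(BJ)/def2-SVP, comes to 47.0 kcal/mol at B3LYP-D3(BJ)/def2-SVP, 45.1 kcal/mol at PBE0-D3(BJ)/def2-SVP, 43.3 kcal/mol at PBE0-D3(BJ)/def2-TZVP, 48.0 kcal/mol at ωB97X-D/def2-TZVP and 47.4 kcal/mol at ωB97M-V/def2-TZVP.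

B: And where does the step end?

A: It ends with a reaction energy in free energy (low modes after Grimme, 1 atm) between the minima at the two ends of the path at ωB97M-V/def2-TZVP//B3LYP-D3(BJ)/def2-SVP in the gas phase that comes to 3.2 kcal/mol.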